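Let us start with what the forecaster has on the board and what it lacks. It has the drawn structures, `C=[CH:6][NH:8][NH:1][NH2:4]` on the left and `[H]/[N:8]=[N:1]\[H]` with `C=[CH:6][NH2:4]` on the right. It has the list of bonds that change, and it knows the method and the medium that will be used. It has no energy, no length and no bond order from the calculation.

We can read the same drawing ourselves. A chain of three nitrogens hangs on the vinyl carbon C6 through N8. N1 sits in the middle of the chain and the amino nitrogen N4 at its end. N4-C6 forms. N8-C6 breaks and N1-N4 breaks. N8 and N1 stay joined and leave as one fragment, while N4 stays on the vinyl group. The reacting atoms C6, N8, N1 and N4 close a ring of four atoms at the transition state.

Now the reasoning. The forecaster pictured a shift of N4 across that small ring and expected the angles at N8 and N1 to be squeezed. It reasoned that the orbital topology of such a four-centre shift should be unfavourable unless the nitrogen lone pairs could help. The forecaster thought the lone pair on N4 could attack the vinyl group at C6, and it thought the lone pair on N8 could feed the new bonding between the two nitrogens. The forecaster concluded that the shift should therefore cost less than a pure hydrocarbon shift of the same kind. It still expected a price for breaking two bonds at once in so small a ring, and its barrier guess came from weighing these two arguments. The forecaster judged the bond changes to be roughly balanced in energy, so it expected a transition state near the middle of the path. The forecaster assumed that C6 would still be partly bound to both nitrogens, so it expected the breaking bond to be somewhat shorter than the forming one.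

We turn to the optimised saddle point and take the geometry bond by bond. For the new bond the optimised structure has an N4-C6 distance of 1.56 Å at the transition state. The forecast of 2.00 Å for N4-C6 came out 0.44 Å too long. The bond that lets go of the carbon shows an N8-C6 distance of 1.83 Å, against an N8-C6 distance of 1.39 Å at the reactant end of the path. On this second distance, the blind forecast of 1.90 Å for N8-C6 at the transition state came out 0.07 Å too long, which counts as a hit. But the guess that this breaking bond would be shorter than the forming one did not hold. The third bond of the ring shows an N1-N4 distance of 1.52 Å.

How far has each bond come? A word on the bookkeeping: the bond orders are of Wiberg's kind, in the IAO basis and the charges are IAO charges, at B3LYP-D3(BJ)/def2-SVP. In the calculation N4-C6 has made 71% of its change in bond order at the transition state, and N8-C6 has made 51% of its change in bond order. For the bond between the nitrogens, N1-N4 has made 13% of its change in bond order. Over the set, the three forming and breaking bonds have made 45% of their change in bond order on average. As to where the saddle point lies, the blind forecast that the transition state would be central holds: this is a central transition state.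

That leaves the height, and we need a convention: barriers are counted from the minimum at the reactant end of the path; unless something else is named they are given in electronic energy, in the gas phase, at ωB97M-V/def2-TZVP//B3LYP-D3(BJ)/def2-SVP. Across the three methods, with the saddle point and the minima on both sides kept as optimised at B3LYP-D3(BJ)/def2-SVP, the barrier in electronic energy above the minimum at the reactant end of the path in the gas phase comes to 77.2 kcal/mol at B3LYP-D3(BJ)/def2-SVP, 75.3 kcal/mol at M06-2X/def2-TZVP and 74.2 kcal/mol at ωB97M-V/def2-TZVP. For the barrier, the blind forecast of 42.0 kcal/mol for the barrier in electronic energy above the minimum at the reactant end of the path at ωB97M-V/def2-TZVP//B3LYP-D3(BJ)/def2-SVP in the gas phase came out 32.2 kcal/mol too low.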